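`C[O:8][CH:9](N)[CH:6](C)[C:7]#N`

A: Begin with the bonds. O8-C7 forms. C6-C7 breaks, and C9-O8 breaks. C9-C6 rises to a double bond. The whole step is `C[O:8][CH:9](N)[CH:6](C)[C:7]#N>>C/[CH:6]=[CH:9]\N.C[O:8][C:7]#N`.

B: Let me read that off the reactant `C[O:8][CH:9](N)[CH:6](C)[C:7]#N`. C9 bears the methoxy oxygen O8 and the amino group. Its neighbour C6 bears a methyl group and the cyano carbon C7. The methoxy group and the cyano group leave from adjacent carbons and end up joined to each other?

A: Yes. They depart as `COC#N`, and what remains is the enamine `C/C=C\N`.

B: And the shape of the saddle point?

A: The reacting atoms O8, C9, C6 and C7 form a ring of four atoms there. The saddle point and the minima on both sides of it were optimised at B3LYP-D3(BJ)/def2-SVP in the gas phase. Every other level is a single point on those geometries.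

B: Then my questions are these. How high is the barrier at the level of the geometries? What does the same method give once its dispersion term is left out? And what does the third level give?

A: The convention comes ahead of any energy: barriers are counted from the minimum at the reactant end of the path; unless something else is named they are given in electronic energy, in the gas phase, at B3LYP-D3(BJ)/def2-SVP.

B: Fine. Go on with the barriers.

A: For this ring of four atoms, on the geometries optimised at B3LYP-D3(BJ)/def2-SVP, the saddle point's and those of the minima on both sides, the barrier in electronic energy above the minimum at the reactant end of the path in the gas phase comes to 56.7 kcal/mol at B3LYP-D3(BJ)/def2-SVP, 56.2 kcal/mol at B3LYP/def2-SVP and 63.1 kcal/mol at ωB97M-V/def2-TZVP.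

B: The reaction energies next, in the same order of levels.

A: The geometry's own level yields a reaction energy of 23.7 kcal/mol in electronic energy between the minima at the two ends of the path at B3LYP-D3(BJ)/def2-SVP in the gas phase. The dispersion-free single points come out with a reaction energy of 21.7 kcal/mol in electronic energy between the minima at the two ends of the path at B3LYP/def2-SVP//B3LYP-D3(BJ)/def2-SVP in the gas phase. The third set of single points arrives at a reaction energy of 27.5 kcal/mol in electronic energy between the minima at the two ends of the path at ωB97M-V/def2-TZVP//B3LYP-D3(BJ)/def2-SVP in the gas phase.

B: Now the shifts in the barrier. What does the dispersion term do?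

A: In the calculation, at B3LYP-D3(BJ)/def2-SVP, in electronic energy, the D3(BJ) dispersion term moves the barrier, counted from the minimum at the reactant end of the path, by 0.4 kcal/mol, which counts as about the same.

B: And the remaining level, held against that of the geometries?

A: Here, set against B3LYP-D3(BJ)/def2-SVP, ωB97M-V/def2-TZVP//B3LYP-D3(BJ)/def2-SVP raises the barrier, counted from the minimum at the reactant end of the path, by 6.4 kcal/mol, both in electronic energy in the gas phase.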